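In this step, which bonds change between which atoms, and what is to be allowed for on the barrier of a next step of its class? The reacting atoms lie at the end of a chain on a para-methylphenyl ring, as drawn in `Cc1ccc(C[CH2:1][C:8](=O)[CH:5]=[N+:9]=[N-:6])cc1>>Cc1ccc(C[CH2:1][CH:5]=[C:8]=O)cc1.[N:9]#[N:6]`. As drawn, from left to right, this step is a Wolff rearrangement. In the reactant `Cc1ccc(C[CH2:1][C:8](=O)[CH:5]=[N+:9]=[N-:6])cc1`, C8 is a carbonyl carbon with two carbon neighbours: C5, and the methylene C1, which is linked through a second methylene to the ring. C5 bears one hydrogen and the diazo group, whose inner nitrogen N9 carries a formal positive charge and whose terminal nitrogen N6 carries a formal negative charge. C1-C8 breaks and C1-C5 forms. C5-N9 breaks, and N9-N6 becomes the triple bond of dinitrogen, `N#N`. C8-C5 rises to a double bond. New in the ketene `Cc1ccc(C[CH2:1][CH:5]=[C:8]=O)cc1` is the chain end in which C5 bears C1 and one hydrogen, and C8 bears the doubly bonded oxygen. Geometries from B3LYP-D3(BJ)/def2-SVP; on them electronic energies in the gas phase, barriers from the reactant at its lowest located minimum. From M06-2X/def2-TZVP to ωB97M-V/def2-TZVP this step's barrier goes from 36.5 kcal/mol to 32.5 kcal/mol: by -4.0 kcal/mol. For that change the class's median is -4.0 kcal/mol over 107 steps computed alike; eight of ten lie between -4.3 kcal/mol and -3.7 kcal/mol; this step lies inside that span. For a next step of this class computed alike, add the class's median to its barrier at M06-2X/def2-TZVP and allow 0.3 kcal/mol either way for the barrier at ωB97M-V/def2-TZVP: the sum lay that near in eight of ten or more of the steps counted. Taken as it is, this step's barrier at M06-2X/def2-TZVP misses the one at ωB97M-V/def2-TZVP by 4.0 kcal/mol; adding the median gives 32.5 kcal/mol and leaves 0.0 kcal/mol: within the allowance. This step belongs to the 107 steps counted.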